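What happens in the step `C[Si](C)(C)/[C:1](=[CH:2]/[CH-:7][N+:5](C)=[CH2:4])[CH3:3]>>C[Si](C)(C)[C:1](/[CH:2]=[CH:7]\[N:5](C)[CH3:4])=[CH2:3]`, what barrier does it have, and what does that barrier say for a next step of its class?

H3-C4 has to be made and H3-C3 has to be broken. The step drawn here, read from left to right, is a [1,6] shift of hydrogen from a methyl group, cis to the dipole on the far carbon of the vinyl group, to the methylene end of a vinyl azomethine ylide, giving an N-methyl-1-aminodiene. In the reactant, N5 carries a formal positive charge and three carbon substituents: a methyl group, the methylene end C4, joined to it by a double bond, and C7. C7 bears one hydrogen and the formal negative charge, and it is joined by a single bond to C2. C2 bears one hydrogen and is double-bonded to C1. C1 carries a trimethylsilyl group and the methyl carbon C3, and H3 is one of the three hydrogens on C3. In the product, C4 is a methyl group on N5, which is a neutral amine nitrogen with two methyl groups, and C3 is a methylene end. C3-C1 rises to a double bond and C2-C7 rises to a double bond, while C1-C2 drops to a single bond and N5-C4 drops to a single bond. The product carries no formal charge.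

Both barriers are electronic energies in the gas phase, counted from the reactant at its lowest located minimum, on geometries from B3LYP-D3(BJ)/def2-SVP. The barrier of this step: 6.6 kcal/mol at B3LYP-D3(BJ)/def2-SVP; 8.8 kcal/mol at B3LYP-D3(BJ)/def2-TZVP; the move, +2.2 kcal/mol. The moves of 127 steps computed alike in its class have the median +2.2 kcal/mol; the middle eight tenths reach from +1.8 kcal/mol to +2.5 kcal/mol: this step lies inside that span. The class's median added to the barrier at B3LYP-D3(BJ)/def2-SVP estimates the barrier at B3LYP-D3(BJ)/def2-TZVP for a next step computed alike, 0.4 kcal/mol being the allowance: of the steps counted, eight of ten or more bear that out. Taken as it is, this step's barrier at B3LYP-D3(BJ)/def2-SVP misses the one at B3LYP-D3(BJ)/def2-TZVP by 2.2 kcal/mol; the class's median added gives a sum of 8.8 kcal/mol, 0.0 kcal/mol away: within the allowance. This step belongs to the 127 steps counted.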